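`[CH:7]#[N+:6][CH2-:4].COC[C:9]#[CH:3]>>COC[C:9]1=[CH:3][CH2:4][N:6]=[CH:7]1`

`[CH:7]#[N+:6][CH2-:4].CC(C)[C:9]#[CH:3]>>CC(C)[C:9]1=[CH:3][CH2:4][N:6]=[CH:7]1`

As drawn, from left to right, either reaction is a 1,3-dipolar cycloaddition of a nitrile ylide to an alkyne.

The methoxymethyl member and the isopropyl member start from the same nitrile ylide: the methine carbon C7 is joined to N6, which bears the formal positive charge, and N6 is joined to the methylene carbon C4, which bears the formal negative charge. In each member the ylide meets a terminal alkyne, with its triple bond between C9 and C3, and C3 carries a hydrogen. In both, two bonds form, C7-C9 and C4-C3, and no bond breaks; C9-C3 and C7-N6 each drop to a double bond. The one changed group stands on C9, an atom that gains a bond: a methoxymethyl group in the methoxymethyl member, an isopropyl group in the isopropyl member. Each product holds a five-membered ring with one nitrogen, one carbon-carbon double bond and one carbon-nitrogen double bond. The changed group remains on that ring, at C9.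

One set of geometries, from the gas phase, serves both media; the two barriers have the same kind of zero: the separated molecules; which barrier is the lower is said only for gaps over 1.0 kcal/mol; the numbers compared are electronic energies at B3LYP-D3(BJ)/def2-SVP.

The barriers in the gas phase are 4.7 kcal/mol for the methoxymethyl member and 7.2 kcal/mol for the isopropyl member; the gap is 2.5 kcal/mol, and the lower barrier is the methoxymethyl member's.

In a conductor-like polarizable continuum model of acetonitrile the calculation gives 6.6 kcal/mol for the methoxymethyl member and 9.6 kcal/mol for the isopropyl member; the methoxymethyl member's is the lower by 3.0 kcal/mol.

Between the gas phase and the conductor-like model of acetonitrile the two barriers move by +1.9 kcal/mol (the methoxymethyl member) and +2.4 kcal/mol (the isopropyl member); with its sign, as the isopropyl member's barrier less the methoxymethyl member's, the gap reads +2.5 kcal/mol and then +3.0 kcal/mol: a move of 0.5 kcal/mol.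

Among 242 counted pairs that 245 reactions of the class form, the median size of a barrier's move is 1.8 kcal/mol, that of a gap's move 0.4 kcal/mol; 0.8 kcal/mol or less is the move of eight gaps in ten; where the gap is called in the gas phase, in 167 pairs, the order holds in the conductor-like model of acetonitrile in 154, turns in none and is too close to call in 13; this pair is among those counted.

For a further pair of this class, the gap in the gas phase stands for the gap in the conductor-like model of acetonitrile, give or take 0.8 kcal/mol in eight cases of ten; the barriers themselves move at least twice as far: 1.8 kcal/mol in the median against 0.4 kcal/mol; these numbers are on the change of medium alone, not on how true the continuum model is.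

For this pair the gap's move is 0.5 kcal/mol: within the 0.8 kcal/mol that covers eight cases of ten; and the order stands: the lower barrier is the methoxymethyl member's in the gas phase and in the conductor-like model of acetonitrile.

How often such an estimate holds was counted on some computed cases of the class; for further cases it may hold less often.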